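`C[C:6]1=[C:9](Br)[CH2:11][CH:7]=[CH:4][CH2:8]1`

Bonds to be made and broken here: H11-H8, H11-C11 and C8-H8, in `C[C:6]1=[C:9](Br)[CH2:11][CH:7]=[CH:4][CH2:8]1>>C[c:6]1[c:9](Br)[cH:11][cH:7][cH:4][cH:8]1.[H][H]`.

The step drawn here, read from left to right, is a loss of dihydrogen from a cyclohexa-1,4-diene to an arene.

The left side is one molecule, a six-membered carbon ring with two drawn double bonds, C9-C6 and C4-C7. Bromine stands on C9 and a methyl group on C6. The right side is two molecules: the arene, with its ring of six carbons, and dihydrogen. H11 starts on C11 and H8 starts on C8. These are the two methylene carbons of the ring, opposite each other across it, and neither bears a substituent. On the product side, H11-H8 is the new bond, joining the two hydrogens, while H11-C11 and C8-H8 are gone. Each of the two carbons holds one hydrogen on the right. C11-C9, C11-C7, C6-C8 and C8-C4 are drawn single on the left and gain double-bond character in the arene. C9-C6 and C4-C7 become ring bonds of the arene as drawn.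

A single level serves throughout, B3LYP-D3(BJ)/def2-SVP in the gas phase, for geometries and harmonic frequencies too; both reaction energies are taken between the separate, relaxed molecules of the two sides, the reactant side's energy being taken off the product side's; in this class one molecule becomes two; each species counts as an ideal gas at 1 atm, 298.15 K. This step has an electronic reaction energy of 0.3 kcal/mol; in free energy it stands at -13.4 kcal/mol: a correction of -13.7 kcal/mol. By itself the entropy term is -7.9 kcal/mol: each of the two products has translation and rotation of its own, where the one reactant had a single share; beside the entropy term stands -5.8 kcal/mol of zero-point energy and thermal enthalpy. Taking every class together, over 8,144 computed steps in which one molecule becomes two, none larger than 24 non-hydrogen atoms, the median correction is -15.1 kcal/mol, four in five from -17.1 kcal/mol to -13.3 kcal/mol; for a similar step of a class not counted here: take 15.1 kcal/mol off its electronic reaction energy; margin 2.0 kcal/mol. The margin is too narrow for some kinds of splitting, though, which take off about 18 kcal/mol. Narrowed to this class (117 counted steps) the median correction is -13.8 kcal/mol and four in five fall between -15.3 kcal/mol and -13.3 kcal/mol; this step's own correction lies inside that range. For a further step of the class: take 13.8 kcal/mol off its electronic reaction energy to obtain the one in free energy; margin 1.5 kcal/mol, that range's farthest reach from its median; what the margin covers is the correction's spread, not the error of a reaction energy. For this step the coarser estimate is -14.8 kcal/mol, the computed value -13.4 kcal/mol: 1.4 kcal/mol away, inside the coarser rule's margin of 2.0 kcal/mol. Worked with the class's median, 0.3 kcal/mol less 13.8 kcal/mol comes to -13.5 kcal/mol, 0.1 kcal/mol from the computed -13.4 kcal/mol, inside the class's margin of 1.5 kcal/mol; the nearer estimate is the class's.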